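The forecaster had before it the drawn structures, the list of bonds that change, and the level and medium of the calculation to come; it had no energy, no length and no bond order. What the drawing shows is this. The reactant `C[CH2:9][CH2:7][N:2]1[CH2:5][C@H]1C` is a three-membered ring made of N2, C5 and a carbon that bears a methyl group, and N2 carries a propyl chain that begins with C7 and C9. In the step `C[C@H]1[N:2]([CH2:7][CH2:9]C)[CH2:5]1>>C[C@H]1[N+:2]([CH2-:7])=[CH:5]1.C[CH3:9]` the C9-C7 bond breaks, the C5-H5 bond breaks and the C9-H5 bond forms. The ethyl end of the chain therefore leaves as ethane, `C[CH3:9]`, taking a ring hydrogen with it. What stays is `[CH2-:7][N+:2]1=[CH:5][C@H]1C`, drawn with a negative formal charge on C7, a positive one on N2 and a double bond from N2 to C5 inside the small ring. The reacting atoms H5, C5, N2, C7 and C9 close a ring of five atoms at the saddle point.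

From these structures the forecaster reasoned that the step should be costly. It argued that the product, with formal charges on neighbouring atoms and a double bond inside a three-membered ring, should lie high above a saturated amine. The forecaster mistakenly thought that the hydrogen would travel between two carbons that have no heteroatom to help the transfer, when C5 is in fact bonded to N2; it also thought that the carbon-carbon bond to be cut would be an ordinary single bond. In the forecaster's view the methyl group on the ring would be a spectator. The five-centre arrangement was thought to be an uncomfortable one for a hydrogen shift coupled to a cleavage. The forecaster concluded that the barrier should be very large. It reasoned further that the transition state should look like the products, since the products were expected to be high in energy. The forecaster pictured the chain bond as largely gone there, and it expected the new bond to hydrogen to be close to complete.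

The geometry comes before the energy. The chain bond starts as C9-C7 measuring 1.54 Å at the reactant end of the path, and the optimised saddle point has C9-C7 measuring 2.73 Å at the transition state. On this separation, the forecast of 2.25 Å for C9-C7 is 0.48 Å shorter than the calculated value. The hydrogen is then to be located between its two carbons: the computed structure shows C9-H5 measuring 1.45 Å and C5-H5 measuring 1.35 Å. For the new bond to hydrogen: the forecast of 1.35 Å for C9-H5 is 0.10 Å shorter than the calculated value and counts as a hit.

How far each bond has come is a question for the bond orders, and here the charges are IAO charges and the bond orders are of Wiberg's kind, in the IAO basis, at B3LYP-D3(BJ)/def2-SVP. In the calculation, C9-C7 stands at 68% of its change in bond order at the transition state, while C9-H5 stands at 47% of its change in bond order and C5-H5 stands at 47% of its change in bond order. The calculation adds that along the path C9-H5 and C5-H5 change together, and that the path runs in one stage. Over the whole set, on average the three forming and breaking bonds stand at 54% of their change in bond order at the transition state. The blind forecast that the transition state would be late does not hold: the saddle point is central.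

There remains the height of the climb. As a convention for the energies, the level is ωB97M-V/def2-TZVP//B3LYP-D3(BJ)/def2-SVP in the gas phase and the energies are given in electronic energy, unless something else is named; a barrier is counted from the minimum at the reactant end of the path. The two ends of the path are separated by a reaction energy in electronic energy between the minima at the two ends of the path at ωB97M-V/def2-TZVP//B3LYP-D3(BJ)/def2-SVP in the gas phase that comes to 60.4 kcal/mol. The saddle point itself stands for a 96.9 kcal/mol barrier in electronic energy above the minimum at the reactant end of the path at ωB97M-V/def2-TZVP//B3LYP-D3(BJ)/def2-SVP in the gas phase. Against that figure, the blind forecast of 82.0 kcal/mol for the barrier in electronic energy above the minimum at the reactant end of the path at ωB97M-V/def2-TZVP//B3LYP-D3(BJ)/def2-SVP in the gas phase lies 14.9 kcal/mol under the calculated value.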